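Any discussion of this case has to begin with what the forecaster had in hand: the structures of the two molecules, the bonds that change, the level, the medium and the question asked. The forecaster saw none of the calculated values and judged from the drawings alone. The reaction as drawn is `C1C[N+:9]([O-:8])=[CH:6]C1.C[C:3](C)=[CH:4]C(=O)C(F)(F)F>>C[C:3]1(C)[C@@H:6]2CCC[N:9]2[O:8][C@H:4]1C(=O)C(F)(F)F`. The step drawn here, read from left to right, is a 1,3-dipolar cycloaddition of a nitrone to an alkene. Here partner A is `[O-:8][N+:9]1=[CH:6]CCC1`, which bears C6, O8 and N9, and partner B is `C[C:3](C)=[CH:4]C(=O)C(F)(F)F`, which bears C3 and C4.

Some things can be read directly from these structures. Partner A is a five-membered ring in which N9 bears O8 and is double-bonded to C6; N9 carries the formal positive charge and O8 the formal negative charge. Partner B has the double bond C3-C4, with two methyl groups on C3 and the trifluoroacetyl group on C4. Two bonds form, C6-C3 and O8-C4, and a new five-membered ring closes through C3, C4, O8, N9 and C6. C6-N9 and C3-C4 each drop to a single bond.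

What these drawings leave open is how high the path climbs and what the saddle point looks like. The forecaster reasoned that the trifluoromethyl ketone should pull density out of the alkene, so that the nitrone would act as the electron-rich partner. The forecaster argued that the empty orbital of partner B should have its largest lobe on C3. The forecaster reasoned that the two methyl groups on C3 would still keep the forming C6-C3 bond somewhat long at the saddle point. The forecaster judged that O8-C4 should be the shorter and more advanced bond, with a small oxygen end meeting a secondary carbon. For the barrier, the forecaster reasoned that an activated alkene and a reasonably reactive cyclic dipole should be set against the two methyl groups on C3. The forecaster also expected the saddle point to sit near the middle of the path.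

To turn to the calculation, unless something else is named, an energy here is a free energy (low modes after Grimme, 1 atm) at ωB97M-V/def2-TZVP on geometries from B3LYP-D3(BJ)/def2-SVP in the gas phase and a barrier is counted from the complex of the two partners. The height of the path comes out as a barrier of 25.1 kcal/mol in free energy (low modes after Grimme, 1 atm) above the complex of the two partners at ωB97M-V/def2-TZVP//B3LYP-D3(BJ)/def2-SVP in the gas phase. The blind forecast of 24.0 kcal/mol for the barrier in free energy (low modes after Grimme, 1 atm) above the complex of the two partners at ωB97M-V/def2-TZVP//B3LYP-D3(BJ)/def2-SVP in the gas phase proved 1.1 kcal/mol too low, which counts as a hit. For the whole step, the calculation has a reaction energy that comes to -8.8 kcal/mol in free energy (low modes after Grimme, 1 atm) between the minima at the two ends of the path at ωB97M-V/def2-TZVP//B3LYP-D3(BJ)/def2-SVP in the gas phase.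

The geometry of the saddle point comes next, one forming bond at a time. The optimised structure has a C6-C3 distance of 1.90 Å at the transition state. The forecast of 2.30 Å for C6-C3 proved 0.40 Å too long. The same structure has an O8-C4 distance of 2.38 Å. The forecast of 2.08 Å for O8-C4 proved 0.30 Å too short. The closed ring has a C6-C3 distance of 1.57 Å at the product end of the path and an O8-C4 distance of 1.41 Å.

Distances alone leave open how far each bond has come, and bond orders address that question. In what follows, the bond orders are of Wiberg's kind, in the IAO basis and the charges are IAO charges, at B3LYP-D3(BJ)/def2-SVP. The saddle point carries a bond order of 0.57 for C6-C3 at the transition state and a bond order of 0.24 for O8-C4. On the scale of the whole path, C6-C3 stands at 59% of its change in bond order, while O8-C4 stands at 25% of its change in bond order. The motion across the saddle point belongs to a single imaginary frequency of 364i cm-1. Within that mode, C6-C3 makes up 93% of the stretching of the two forming bonds in the imaginary mode, and O8-C4 makes up 7% of the stretching of the two forming bonds in the imaginary mode. For the two bonds jointly, the two forming bonds have made 42% of their change in bond order on average at the transition state. As to where the saddle point stands on the path, the blind forecast that the transition state would be central holds: the saddle point is central.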